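I start with what sits on the reacting atoms in `C1C[N+:8]([O-:5])=[CH:3]C1.C/[CH:1]=[CH:2]/C=O>>C[C@H:1]1[C@H:3]2CCC[N:8]2[O:5][C@@H:2]1C=O`. C1 carries a methyl group. C2 carries the formyl group, and C1 and C2 are joined by the double bond. C3 bears one hydrogen and is double-bonded to N8. O5 sits on N8, with the negative charge on O5 and the positive charge on N8. C3 and N8 lie in a ring of five atoms, and the rest of that ring is three methylene groups.

As drawn, from left to right, this step is a 1,3-dipolar cycloaddition of a nitrone to an alkene.

Now the bonds. Two bonds form: C3-C1 and O5-C2. C3-N8 drops to a single bond. C1-C2 drops to a single bond. The product holds a second ring of five atoms: N8, O5, C2, C1 and C3. The two rings of the product share C3-N8.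

I turn to the saddle point between the two sides. There the reacting atoms form a ring of five atoms, and the arrangement is exo, with the formyl group s-cis to the C1-C2 double bond. The saddle point and the minima on both sides were optimised at B3LYP-D3(BJ)/def2-SVP in the gas phase. Every other level I use is a single point on those structures.

I have two questions. How high is the barrier at the geometry's own level? What does each other level give for this same saddle point?

From here on, energies are given in electronic energy at B3LYP-D3(BJ)/def2-SVP in the gas phase and a barrier is counted from the separated molecules, unless something else is named. I take the geometry's own level now. The calculation gives a barrier of 5.5 kcal/mol above the separated molecules, in electronic energy at B3LYP-D3(BJ)/def2-SVP in the gas phase. For the whole step I note a reaction energy of -22.9 kcal/mol between the separate, relaxed molecules of the two sides, in electronic energy at B3LYP-D3(BJ)/def2-SVP in the gas phase.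

I go one functional at a time, and I keep the basis set for now. The next single point yields a barrier of 14.5 kcal/mol above the separated molecules, in electronic energy at B3LYP/def2-SVP//B3LYP-D3(BJ)/def2-SVP in the gas phase. For the whole step it has a reaction energy of -14.6 kcal/mol between the separate, relaxed molecules of the two sides, in electronic energy at B3LYP/def2-SVP//B3LYP-D3(BJ)/def2-SVP in the gas phase. Now the shift. From B3LYP-D3(BJ)/def2-SVP to B3LYP/def2-SVP//B3LYP-D3(BJ)/def2-SVP the barrier, counted from the separated molecules, rises by 9.0 kcal/mol; both barriers are in electronic energy in the gas phase.

The basis set stays for one more level, and the functional changes. Here I find a barrier of 3.4 kcal/mol above the separated molecules, in electronic energy at PBE0-D3(BJ)/def2-SVP//B3LYP-D3(BJ)/def2-SVP in the gas phase. The whole step comes to a reaction energy of -29.6 kcal/mol between the separate, relaxed molecules of the two sides, in electronic energy at PBE0-D3(BJ)/def2-SVP//B3LYP-D3(BJ)/def2-SVP in the gas phase. I write down the shift again. From B3LYP-D3(BJ)/def2-SVP to PBE0-D3(BJ)/def2-SVP//B3LYP-D3(BJ)/def2-SVP the barrier, counted from the separated molecules, falls by 2.1 kcal/mol; both barriers are in electronic energy in the gas phase.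

One level remains, and both its functional and its basis set differ from the ones so far. That single point delivers a barrier of 7.8 kcal/mol above the separated molecules, in electronic energy at M06-2X/6-31G(d)//B3LYP-D3(BJ)/def2-SVP in the gas phase. For the whole step I note a reaction energy of -34.3 kcal/mol between the separate, relaxed molecules of the two sides, in electronic energy at M06-2X/6-31G(d)//B3LYP-D3(BJ)/def2-SVP in the gas phase. One shift is still open. From B3LYP-D3(BJ)/def2-SVP to M06-2X/6-31G(d)//B3LYP-D3(BJ)/def2-SVP the barrier, counted from the separated molecules, rises by 2.3 kcal/mol; both barriers are in electronic energy in the gas phase. Outside that comparison, ωB97M-V/def2-TZVP, which benchmarks usually find more accurate, gives this step a barrier of 12.3 kcal/mol and a reaction energy of -28.3 kcal/mol on the same geometries.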